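The (trimethylsilyl)methyl member is drawn as `C[Si](C)(C)C[C@@H:4]1[CH:9]=[CH:8][CH2:2][O:5][S@:6]1=O>>C[Si](C)(C)C/[CH:4]=[CH:9]/[CH:8]=[CH2:2].O=[S:6]=[O:5]`, the 4-acetylphenyl member as `CC(=O)c1ccc([C@H:4]2[CH:9]=[CH:8][CH2:2][O:5][S@@:6]2=O)cc1>>CC(=O)c1ccc(/[CH:4]=[CH:9]/[CH:8]=[CH2:2])cc1.O=[S:6]=[O:5]`. The pair shown is made of two reactions of a single class: from left to right as drawn, a retro-hetero-Diels-Alder loss of sulfur dioxide from a sultine to a diene each time.

Both reactions start from a single molecule with one six-membered sultine ring, whose ring atoms run C4, C9, C8, C2, O5, S6 and back to C4; a second oxygen is attached to S6 outside the ring, and C9 and C8 share the ring's one carbon-carbon double bond. Both right-hand sides hold two molecules: an open-chain diene built on the four carbons C4, C9, C8 and C2, and sulfur dioxide, which holds S6, O5 and the oxygen from outside the ring. Two ring bonds are gone on the right-hand side: C4-S6 breaks and C2-O5 breaks. C4-C9 rises to a double bond, C8-C2 rises to a double bond, C9-C8 drops to a single bond, and O5-S6 rises to a double bond. C4 and S6 are stereocentres on the left-hand side; on the right-hand side neither atom is one, and the group on C4 and C8 are drawn trans across C4-C9.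

The one group that is changed stands on C4. In the (trimethylsilyl)methyl member it is a methylene carbon bearing a trimethylsilyl group, with silicon two bonds from C4. In the 4-acetylphenyl member it is a benzene ring, with the acetyl group para to the ring carbon bonded to C4. On the left-hand side the group is bonded directly to C4, an atom whose bonds change, and on the right-hand side it is bonded to the same atom, now one end of the diene.

The four reaction energies are electronic energies, computed for the gas phase; lower means more negative or less positive, and a lower member is named only where the two differ by more than 1.0 kcal/mol; one definition serves both members: right-hand side less left-hand side, taken between the separate, relaxed molecules of the two sides; the structures of reactants and products were optimised once, at B3LYP-D3(BJ)/def2-SVP, and both levels use them.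

At B3LYP/def2-SVP, 3.9 kcal/mol is computed as the reaction energy of the (trimethylsilyl)methyl member, 1.8 kcal/mol as that of the 4-acetylphenyl member; the two differ by 2.1 kcal/mol, with the 4-acetylphenyl member the lower.

At B3LYP-D3(BJ)/def2-SVP the (trimethylsilyl)methyl member shows a reaction energy of 13.3 kcal/mol, the 4-acetylphenyl member one of 10.9 kcal/mol: a difference of 2.4 kcal/mol, and the 4-acetylphenyl member lies lower.

On paper, the 4-acetylphenyl member's reaction forwards and the (trimethylsilyl)methyl member's backwards add up to an exchange, whose energy is the 4-acetylphenyl member's reaction energy less the (trimethylsilyl)methyl member's.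

Between B3LYP/def2-SVP and B3LYP-D3(BJ)/def2-SVP the shifts in reaction energy are +9.4 kcal/mol for the (trimethylsilyl)methyl member, +9.1 kcal/mol for the 4-acetylphenyl member; the difference between the two changes by 0.3 kcal/mol, from -2.1 kcal/mol to -2.4 kcal/mol.

In this class, where 240 pairs of 221 reactions are counted, a reaction energy shifts by 7.8 kcal/mol in the median, a difference by 0.2 kcal/mol (sizes only); eight in ten differences change by 0.8 kcal/mol at most; ranking is possible at B3LYP/def2-SVP for 129 pairs: at B3LYP-D3(BJ)/def2-SVP the ranking comes out the same in 121, opposite in none, too close to call in 8; this pair is part of that count.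

For one more pair from the class, carry the difference at B3LYP/def2-SVP over unchanged; eight times out of ten the difference at B3LYP-D3(BJ)/def2-SVP lies within 0.8 kcal/mol of that; in 121 of the 129 ranked pairs the lower member stays the same; single reaction energies are shifted at least twice as much, 7.8 kcal/mol against 0.2 kcal/mol in the median; the counts compare one setting with the other and give no verdict on either level.

For this pair the rule is off by 0.3 kcal/mol, a miss within the 0.8 kcal/mol that covers eight pairs in ten; and the 4-acetylphenyl member keeps the lower reaction energy from B3LYP/def2-SVP to B3LYP-D3(BJ)/def2-SVP.

How often such an estimate holds was counted on some computed cases of the class; for further cases it may hold less often.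

A basis as small as def2-SVP describes oxidised sulfur poorly. With the geometries unchanged, a better level, ωB97M-V/def2-TZVP, gives reaction energies of +6.3 kcal/mol for the (trimethylsilyl)methyl member and +6.0 kcal/mol for the 4-acetylphenyl member. By those values the two reaction energies are too close to rank.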